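Both paths start from the same two molecules, `N#C[C:2]#[N+:9][O-:3]` and `N#C[C:1]1=[CH:8]CCC1=O`, and both join them in one step. The open-chain partner carries a cyano group on C2. C2 is drawn with a triple bond to N9, and N9 is bonded to O3, with a formal positive charge on N9 and a formal negative charge on O3. The cyclic partner is a ketone with a five-membered ring. Its double bond joins C1, which bears a second cyano group and stands next to the carbonyl carbon, to C8, which bears a hydrogen.

Whichever way the partners meet, C1-C8 drops to a single bond, and C2-N9, drawn triple at the start, is drawn double in the product. A new five-membered ring holding C2, N9, O3, C1 and C8 closes onto the old ring.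

The fork lies in the orientation of the two partners, and the name of each path tells where C1, the cyano-bearing carbon of the ring, ends up. On the cyano-bearing carbon at oxygen path, `N#C[C:2]#[N+:9][O-:3].N#C[C:1]1=[CH:8]CCC1=O>>N#C[C:2]1=[N:9][O:3][C@:1]2(C#N)C(=O)CC[C@H:8]12`, the new bonds are C2-C8 and O3-C1. On the cyano-bearing carbon at carbon path, `N#C[C:2]#[N+:9][O-:3].N#C[C:1]1=[CH:8]CCC1=O>>N#C[C:2]1=[N:9][O:3][C@@H:8]2CCC(=O)[C@:1]12C#N`, the new bonds are C2-C1 and O3-C8. How far have these bonds come at each transition state? How high is each barrier, and can the two paths be told apart by it? Do the two products differ in energy?

At each transition state the reacting atoms form a ring of five atoms. By bond order is meant the Wiberg bond order in the IAO basis, at B3LYP-D3(BJ)/def2-SVP. For the path that joins C1 to oxygen, the calculation finds lengths of 2.10 Å for C2-C8 and 2.44 Å for O3-C1 at the transition state of the cyano-bearing carbon at oxygen path. In terms of bond order, C2-C8 stands at 36% of its change in bond order, while O3-C1 stands at 19% of its change in bond order. The rival saddle point has lengths of 2.23 Å for C2-C1 and 2.15 Å for O3-C8 at the transition state of the cyano-bearing carbon at carbon path. Its bond orders tell the same kind of story in their own figures: C2-C1 stands at 29% of its change in bond order, and O3-C8 stands at 32% of its change in bond order.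

Now the heights of these two saddle points. Unless something else is named, an energy here is an electronic energy at ωB97M-V/def2-TZVP on geometries from B3LYP-D3(BJ)/def2-SVP in the gas phase, and a barrier is counted from the separated molecules. In the calculation, the barrier in electronic energy above the separated molecules at ωB97M-V/def2-TZVP//B3LYP-D3(BJ)/def2-SVP in the gas phase on the cyano-bearing carbon at carbon path, 14.8 kcal/mol, and that on the cyano-bearing carbon at oxygen path, 15.7 kcal/mol, are about the same. As computed, the barrier in electronic energy above the separated molecules at ωB97M-V/def2-TZVP//B3LYP-D3(BJ)/def2-SVP in the gas phase of the cyano-bearing carbon at oxygen path and that of the cyano-bearing carbon at carbon path lie 0.9 kcal/mol apart, which counts as about the same. The cyano-bearing carbon at carbon path and the cyano-bearing carbon at oxygen path lie too close to name a winner.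

What then can be said of the two transition states themselves? Where do they stand along their paths? The transition state is early in both paths. Which of the two new bonds has come further in each? C2-C8 is further along than O3-C1 at the transition state of the cyano-bearing carbon at oxygen path. At the transition state of the cyano-bearing carbon at carbon path, O3-C8 and C2-C1 are about equally far along.

There remain the two products, `N#CC1=NO[C@]2(C#N)C(=O)CC[C@H]12` and `N#CC1=NO[C@@H]2CCC(=O)[C@]12C#N`, which differ in the placement of oxygen and carbon around the former double bond. For the overall step, the reaction energy in electronic energy between the separate, relaxed molecules of the two sides at ωB97M-V/def2-TZVP//B3LYP-D3(BJ)/def2-SVP in the gas phase on the cyano-bearing carbon at oxygen path, -38.5 kcal/mol, is higher than that on the cyano-bearing carbon at carbon path, -40.4 kcal/mol. The barriers can also be read from the calculation that supplied the geometries, where the barrier in electronic energy above the separated molecules at B3LYP-D3(BJ)/def2-SVP in the gas phase on the cyano-bearing carbon at carbon path, 12.2 kcal/mol, and that on the cyano-bearing carbon at oxygen path, 11.6 kcal/mol, are about the same.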